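What bonds change in the step `CC[S+:1]([CH2:9][CH3:3])[CH-:8]c1ccccc1Cl>>[CH2:3]=[CH2:9].CC[S:1][CH2:8]c1ccccc1Cl`, and what barrier does this step carry in each of two calculations on one set of geometries? H3-C8 has to be made, and H3-C3 and C9-S1 have to be broken. As drawn, from left to right, this step is an alpha',beta elimination of a free sulfonium ylide over five centres, the ylide carbon taking the beta hydrogen, giving an alkene and a sulfide.

The reactant `CC[S+:1]([CH2:9][CH3:3])[CH-:8]c1ccccc1Cl` is an overall neutral molecule with two formal charges: plus on S1 and minus on C8, the two atoms being directly bonded. S1 bears three carbon groups: C8, an ethyl group whose methylene carbon is C9, and a second ethyl group without labels. C3 is the methyl carbon of the labelled ethyl group and carries H3 and two further hydrogens. C8 bears one hydrogen and a phenyl ring with a chlorine on the ring carbon next to the one joined to C8. In the products, C3 and C9 are the two carbons of ethene `[CH2:3]=[CH2:9]`, and C3-C9 rises to a double bond. In the sulfide `CC[S:1][CH2:8]c1ccccc1Cl`, C8 bears two hydrogens, the former H3 being one of them, and no formal charge, and S1 is uncharged with two carbon groups.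

Electronic energies in the gas phase, barriers from the reactant at its lowest located minimum; both levels on geometries from B3LYP-D3(BJ)/def2-SVP. Between B3LYP-D3(BJ)/def2-SVP and ωB97M-V/def2-TZVP this step's barrier moves by +10.0 kcal/mol: from 13.6 kcal/mol to 23.6 kcal/mol. The moves of 62 steps computed alike in its class have the median +9.0 kcal/mol; between +7.3 kcal/mol and +10.2 kcal/mol fall eight of ten moves: this step lies inside that span. The class's median added to the barrier at B3LYP-D3(BJ)/def2-SVP estimates the barrier at ωB97M-V/def2-TZVP for a next step computed alike, 1.7 kcal/mol being the allowance: eight of ten or more of the counted steps lay inside. By themselves this step's two barriers differ by 10.0 kcal/mol; after the median is added the sum, 22.6 kcal/mol, stands 1.0 kcal/mol away, within the allowance. This step does not belong to the 62 steps counted.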